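How high is the barrier for this step, and how much does that number change from one level of theory to the next?

Let us begin with the bonds, and read them off the drawn reaction, `C[S@:5](=O)c1ccc(OC(F)(F)F)cc1.C[C:1](=[O:3])[O:2][OH:4]>>C[S@:5](=O)(c1ccc(OC(F)(F)F)cc1)=[O:4].C[C:1]([OH:3])=[O:2]`. Two bonds form, S5-O4 and H4-O3. Two bonds break, O4-H4 and O4-O2. Now look at what those four changes do to each partner. In the drawn sulfoxide, S5 carries a methyl group, one oxygen and a benzene ring bearing the trifluoromethoxy group. In the product, that same sulfur carries a second oxygen, O4. On the other side, O4 has left O2 and H4 has moved onto O3.

Two further bonds change around C1. O2-C1 rises to a double bond, and C1-O3 drops to a single bond. The carbon keeps its two oxygens and its methyl group throughout.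

As drawn, from left to right, this step is an oxidation of a sulfoxide to a sulfone by a peracid.

Three questions are open now. How high does the saddle point lie above the separated molecules? What energy separates the two sides of the reaction? How far do those two numbers differ from level to level?

The saddle point and the minima on both sides were optimised at B3LYP-D3(BJ)/def2-SVP, and every other level below is a single point on those geometries. For the energies, the level is B3LYP-D3(BJ)/def2-SVP in the gas phase and the energies are given in electronic energy, unless something else is named; a barrier is counted from the separated molecules. Start at the geometry's own level. The step carries a barrier of 5.3 kcal/mol in electronic energy above the separated molecules at B3LYP-D3(BJ)/def2-SVP in the gas phase. Between its two sides stands a reaction energy of -52.9 kcal/mol in electronic energy between the separate, relaxed molecules of the two sides at B3LYP-D3(BJ)/def2-SVP in the gas phase.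

Next, keep the name of the method and change the basis set, which brings us to B3LYP-D3(BJ)/6-31G(d). The step now carries a barrier of 4.4 kcal/mol in electronic energy above the separated molecules at B3LYP-D3(BJ)/6-31G(d)//B3LYP-D3(BJ)/def2-SVP in the gas phase. Its two sides are separated by a reaction energy of -55.4 kcal/mol in electronic energy between the separate, relaxed molecules of the two sides at B3LYP-D3(BJ)/6-31G(d)//B3LYP-D3(BJ)/def2-SVP in the gas phase. Set against B3LYP-D3(BJ)/def2-SVP, B3LYP-D3(BJ)/6-31G(d)//B3LYP-D3(BJ)/def2-SVP moves the barrier, counted from the separated molecules, by 0.9 kcal/mol, which counts as about the same, both in electronic energy in the gas phase.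

Now go through the other methods on the same structures, one after another. The calculation places the step at a barrier of 8.7 kcal/mol in electronic energy above the separated molecules at PBE0-D3(BJ)/def2-SVP//B3LYP-D3(BJ)/def2-SVP in the gas phase. For the two sides it has a reaction energy of -56.9 kcal/mol in electronic energy between the separate, relaxed molecules of the two sides at PBE0-D3(BJ)/def2-SVP//B3LYP-D3(BJ)/def2-SVP in the gas phase. Set against B3LYP-D3(BJ)/def2-SVP, PBE0-D3(BJ)/def2-SVP//B3LYP-D3(BJ)/def2-SVP raises the barrier, counted from the separated molecules, by 3.4 kcal/mol, both in electronic energy in the gas phase.

The next method brings a barrier of 16.3 kcal/mol in electronic energy above the separated molecules at ωB97X-D/def2-SVP//B3LYP-D3(BJ)/def2-SVP in the gas phase. Its figure for the two sides is a reaction energy of -56.8 kcal/mol in electronic energy between the separate, relaxed molecules of the two sides at ωB97X-D/def2-SVP//B3LYP-D3(BJ)/def2-SVP in the gas phase. Set against B3LYP-D3(BJ)/def2-SVP, ωB97X-D/def2-SVP//B3LYP-D3(BJ)/def2-SVP raises the barrier, counted from the separated molecules, by 11.0 kcal/mol, both in electronic energy in the gas phase.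

One method remains, and it comes with two basis sets. Take the first of them. Here the step has a barrier of 19.9 kcal/mol in electronic energy above the separated molecules at M06-2X/6-311+G(d,p)//B3LYP-D3(BJ)/def2-SVP in the gas phase. Its two sides stand at a reaction energy of -56.4 kcal/mol in electronic energy between the separate, relaxed molecules of the two sides at M06-2X/6-311+G(d,p)//B3LYP-D3(BJ)/def2-SVP in the gas phase. Set against B3LYP-D3(BJ)/def2-SVP, M06-2X/6-311+G(d,p)//B3LYP-D3(BJ)/def2-SVP raises the barrier, counted from the separated molecules, by 14.6 kcal/mol, both in electronic energy in the gas phase.

Then take the second basis set. The step has a barrier of 21.1 kcal/mol in electronic energy above the separated molecules at M06-2X/def2-TZVP//B3LYP-D3(BJ)/def2-SVP in the gas phase. Across its two sides lies a reaction energy of -69.8 kcal/mol in electronic energy between the separate, relaxed molecules of the two sides at M06-2X/def2-TZVP//B3LYP-D3(BJ)/def2-SVP in the gas phase. Set against B3LYP-D3(BJ)/def2-SVP, M06-2X/def2-TZVP//B3LYP-D3(BJ)/def2-SVP raises the barrier, counted from the separated molecules, by 15.8 kcal/mol, both in electronic energy in the gas phase. Outside that comparison, ωB97M-V/def2-TZVP, which benchmarks usually find more accurate, gives this step a barrier of 17.9 kcal/mol on the same geometries.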